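Student: What happens in `C[C-:1]([CH:9]=[CH2:8])[N+:6](Cc1ccccc1)=[CH2:2]>>C[C:1]1=[CH:9][CH2:8][CH2:2][N:6]1Cc1ccccc1`, and how high is its barrier?

Tutor: Start with the bonds. One bond has to be made, C2-C8, joining the methylene end on nitrogen to the terminal carbon of the vinyl group. No bond has to break outright. The drawn double bonds do move, though: C9-C8 drops to a single bond, N6-C2 drops to a single bond, and C1-C9 rises to a double bond. Now look at what sits around these atoms. C1 bears a negative formal charge, a methyl group and the vinyl group, while N6 bears a positive formal charge and a benzyl group. Read the chain C8, C9, C1, N6, C2 and you see that C8 and C2 are its two ends, so joining them closes a ring. The product `CC1=CCCN1Cc1ccccc1` holds a ring of five atoms with nitrogen among them.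

As drawn, from left to right, this step is a 1,5-electrocyclisation of a C-vinyl azomethine ylide.

That leaves several open questions. How close are the two ends at the transition state? How far has the new bond come, and where do the shifting bonds stand? What charges do the two meeting carbons carry?

Take the geometry now. The saddle point has a single imaginary frequency of 392i cm-1, and its structure shows a C2-C8 distance of 2.47 Å at the transition state. At the other end stands a C2-C8 distance of 1.55 Å at the product end of the path.

For the progress of the bonds we need a definition: by bond order is meant the Wiberg bond order in the IAO basis, by charge the IAO charge, at B3LYP-D3(BJ)/def2-SVP. C2-C8 stands at 30% of its change in bond order at the transition state. In numbers, the saddle point has C2-C8 with a bond order of 0.43. The bonds that shift appear as C1-C9 with a bond order of 1.47, C9-C8 with a bond order of 1.46 and N6-C2 with a bond order of 1.28. This is an early transition state, and the path has a single stage.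

On to the two meeting carbons. We begin from C2 with a charge of -0.34 e at the reactant end of the path and C8 with a charge of -0.36 e. Beside those stand C2 with a charge of -0.28 e at the transition state and C8 with a charge of -0.35 e.

Your second question was the height, and for that we need the convention for energies: unless something else is named, an energy here is an electronic energy with zero-point energy at B3LYP-D3(BJ)/def2-TZVP on geometries from B3LYP-D3(BJ)/def2-SVP in the gas phase and a barrier is counted from the reactant at its lowest located minimum. For this step the calculation gives a barrier of 11.6 kcal/mol above the reactant at its lowest located minimum, in electronic energy with zero-point energy at B3LYP-D3(BJ)/def2-TZVP//B3LYP-D3(BJ)/def2-SVP in the gas phase. And where does the step end? It closes with a -33.9 kcal/mol reaction energy between the reactant and the product, each at its lowest located minimum, in electronic energy with zero-point energy at B3LYP-D3(BJ)/def2-TZVP//B3LYP-D3(BJ)/def2-SVP in the gas phase. For steps of this kind the more reliable ωB97M-V/def2-TZVP puts the reaction energy about 10 kcal/mol lower than B3LYP-D3(BJ)/def2-TZVP does, which would make it about -44 kcal/mol with zero-point energy for this step.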